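Take nothing beyond the drawing for now. On the left stands `C[CH2:5][S+:3](C)C`. S3 carries the formal positive charge and three groups: two methyl groups and an ethyl group. The ethyl group is bonded to S3 through its methylene carbon, C5, and C5 also bears one methyl group and two hydrogens. Beside that cation stands `C1CC[S:7]C1`. The ring of `C1CC[S:7]C1` has five atoms, four carbons and one sulfur. That sulfur is S7: a methylene group sits on each side of it, and it has no formal charge. The whole step as drawn is `C1CC[S:7]C1.C[CH2:5][S+:3](C)C>>C[CH2:5][S+:7]1CCCC1.C[S:3]C`. The step drawn here, read from left to right, is a bimolecular transfer of an alkyl group from an onium salt to a sulfide.

Compare the two sides atom by atom. S7-C5 forms and C5-S3 breaks. Nothing else in the drawing changes: C5 keeps its methyl group and its two hydrogens, S3 keeps its two methyl groups, and the ring around S7 stays closed. S7 has two bonds to carbon on the left and three on the right. S3 has three on the left and two on the right, and it leaves as the neutral `CSC`. The formal positive charge stands on S7 in `CC[S+]1CCCC1`.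

A drawing of two ends says nothing about the way between them, so the terms of the count come next. Energies are given in electronic energy at B3LYP-D3(BJ)/ma-def2-SVP (with p functions on hydrogen) in a conductor-like polarizable continuum model of acetonitrile and a barrier is counted from the complex of the two partners, unless something else is named; the geometries were optimised in that medium too. The bond orders are of Wiberg's kind, in the IAO basis and the charges are IAO charges.

Where do S3 and S7 stand relative to C5 at a point near the low end of the stretch, and what are the two bond orders there? 5% into the stretch of the path in which the bonds change, the electronic energy at B3LYP-D3(BJ)/ma-def2-SVP (with p functions on hydrogen) in a conductor-like polarizable continuum model of acetonitrile stands at 9.5 kcal/mol above the complex of the two partners; S7-C5 is 2.88 Å long (bond order 0.05), C5-S3 is 2.00 Å long (0.86).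

C5 remains the atom to watch. How high is the barrier that C5 has to cross between S3 and S7? The calculation finds a barrier of 22.7 kcal/mol in electronic energy above the complex of the two partners at B3LYP-D3(BJ)/ma-def2-SVP (with p functions on hydrogen) in a conductor-like polarizable continuum model of acetonitrile. Beside it stands a barrier of 29.0 kcal/mol in electronic energy above the complex of the two partners at ωB97M-V/def2-TZVP//B3LYP-D3(BJ)/ma-def2-SVP (with p functions on hydrogen) in a conductor-like polarizable continuum model of acetonitrile.

Where does the transition state lie along the stretch in which S7-C5 and C5-S3 change? 51% of the stretch of the path in which the bonds change lies before the transition state. And measured by bond order? The two forming and breaking bonds have made 51% of their change in bond order at the transition state, on average: by that measure (under 40% early, over 60% late) it is central; where it lies on the way, in per cent of the stretch, is another measure.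

Beyond the top, what is left of C5-S3, and what has S7-C5 become? 75% into the stretch of the path in which the bonds change, the electronic energy at B3LYP-D3(BJ)/ma-def2-SVP (with p functions on hydrogen) in a conductor-like polarizable continuum model of acetonitrile stands at 18.5 kcal/mol above the complex of the two partners; S7-C5 is 2.21 Å long (bond order 0.70), C5-S3 is 2.68 Å long (0.16). The path goes on beyond the point at 75% of that stretch: the energy there is still 19.0 kcal/mol above the minimum at the product end of the path. The step comes out with a -0.5 kcal/mol reaction energy in electronic energy between the minima at the two ends of the path at B3LYP-D3(BJ)/ma-def2-SVP (with p functions on hydrogen) in a conductor-like polarizable continuum model of acetonitrile.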